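Two bonds have to break in `C[Si](C)(C)O[C:9]1=[CH:4][CH2:6][C:5](=O)[O:3][C@@H:1]1C>>C[Si](C)(C)O/[C:9](=[CH:1]\C)[CH:4]=[CH2:6].O=[C:5]=[O:3]`: C6-C5 and C1-O3. No bond forms between atoms that were apart. What gets made sits on atom pairs that are already joined: C6-C4 rises to a double bond, C9-C1 rises to a double bond, and O3-C5 rises to a double bond. The ring alkene goes the other way: C4-C9 drops to a single bond.

Now the starting material, `C[C@H:1]1[O:3][C:5](=O)[CH2:6][CH:4]=[C:9]1O[Si](C)(C)C`, a six-membered lactone. Walk round its ring from the oxygen: O3, the carbonyl carbon C5, the methylene C6, the alkene carbon C4 with its one hydrogen, the alkene carbon C9 with the trimethylsilyl ether oxygen on it, and C1 with its methyl group, joined back to O3. The two bonds that break are the ones that tie the atoms O3 and C5 to the rest of the ring, so the ring comes apart into two fragments. C5 leaves with both its oxygens as carbon dioxide, `O=[C:5]=[O:3]`. The four carbons C1, C9, C4 and C6 stay behind as a chain, the diene `[CH2:6]=[CH:4]/[C:9](=[CH:1]/C)O[Si](C)(C)C`, with C6 as its methylene end and C1 as the end that carries the methyl group. The bookkeeping is easy to check by hand: the left side has two double bonds, the ring alkene and the carbonyl on C5, and the right side has four, two in the diene and two in carbon dioxide. C1 is a stereocentre in the lactone and an alkene carbon in the diene, which is drawn with a defined geometry at C9-C1. The silyl ether and the methyl group keep all their own bonds. As a synthetic chemist, I read this as a loss of carbon dioxide that hands me a silyloxy diene. How high is the saddle point between the lactone and the two products?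

Each number in a solvent rests on single points at the gas-phase geometries, in electronic energy at B3LYP-D3(BJ)/def2-SVP, and is set against the gas phase; the barrier is counted from the minimum at the reactant end of the path; up to 0.5 kcal/mol counts as about the same. The calculation finds a barrier of 36.7 kcal/mol in the gas phase. The structure under discussion is the one between the lactone and the two products, with C6-C5 and C1-O3 both in play. In the conductor-like model acetonitrile lowers the barrier by 3.0 kcal/mol and toluene lowers it by 1.6 kcal/mol. In SMD acetonitrile lowers the barrier by 2.5 kcal/mol and toluene lowers it by 1.0 kcal/mol. For toluene SMD leaves the barrier 0.6 kcal/mol above the conductor-like model's, the larger of the two gaps between the models. Charges are IAO charges. The labelled atoms are, as drawn, the ring atoms C1, O3, C5, C6, C4 and C9 of the lactone, where C6-C5 and C1-O3 break, each of C6-C4, C9-C1 and O3-C5 rises to a double bond, and C4-C9 drops to a single bond. Signs aside, the labelled atoms bear about as much charge at the transition state as at the reactant end of the path. Of every 100 steps computed alike whose labelled atoms bear about as much charge, signs aside, at the transition state, acetonitrile in the conductor-like model lowers the barrier in 46, leaves it about the same in 36 and raises it in 18: this step is one of the 46 with the lower barrier; in SMD acetonitrile lowers this step's barrier.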